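Notes to self on the cycloaddition of `N#C[C:9]#[N+:4][O-:1]` to `CO[C:2]1=[CH:5]CCC1=O`. Bonds that change: C9-C5 forms and O1-C2 forms. Nothing breaks outright. As drawn, C9-N4 drops to a double bond and C5-C2 drops to a single bond. With labels the whole thing is `N#C[C:9]#[N+:4][O-:1].CO[C:2]1=[CH:5]CCC1=O>>CO[C@@:2]12C(=O)CC[C@@H:5]1[C:9](C#N)=[N:4][O:1]2`.

Reading the structures. In `N#C[C:9]#[N+:4][O-:1]` the carbon C9 carries a cyano group and is triply bonded to N4, which has the formal positive charge; O1 on the other side of N4 has the formal negative charge. In `CO[C:2]1=[CH:5]CCC1=O` the ring double bond runs between C2 and C5. C2 bears the methoxy group and sits next to the ketone carbon; C5 bears a hydrogen and continues into the methylene part of the ring. The product `CO[C@:2]12[O:1][N:4]=[C:9](C#N)[C@H:5]1CCC2=O` has a new ring made of O1, N4, C9, C5 and C2, fused onto the cyclopentanone along C5-C2. Both C2 and C5 become stereocentres. At the transition state the reacting atoms form a ring of five atoms.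

Questions to carry along the path. Where in the stretch of bond change does the top of the energy profile lie? How long are the two new bonds there? Do they close at one pace, or one after the other? How high is the barrier?

Conventions, once: bond orders are Wiberg bond orders in the IAO basis and charges are IAO charges. Also, energies are given in electronic energy at B3LYP-D3(BJ)/def2-SVP in the gas phase, unless something else is named, and a barrier is counted from the complex of the two partners.

Start at the top of the profile and look at the two gaps, carbon to carbon and oxygen to carbon. In the calculation, at 18% of the stretch of the path in which the bonds change the electronic energy at B3LYP-D3(BJ)/def2-SVP in the gas phase is 13.1 kcal/mol above the complex of the two partners, with C9-C5 at 2.23 Å (bond order 0.26), O1-C2 at 2.66 Å (0.09). That point is the saddle point, and the climb comes out as a 13.1 kcal/mol barrier in electronic energy above the complex of the two partners at B3LYP-D3(BJ)/def2-SVP in the gas phase. A single-point energy on the same geometry gives a 16.0 kcal/mol barrier in electronic energy above the complex of the two partners at ωB97M-V/def2-TZVP//B3LYP-D3(BJ)/def2-SVP in the gas phase.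

The two lengths at that point bring up the sequence question. Do the two new bonds keep pace? Followed bond order by bond order, along the path C9-C5 changes before O1-C2.

Next thing to check is the product end of the stretch. What to look at there: the two contacts of the new ring again, and where the energy stands relative to the complex. Close to the end, at 96% of the stretch of the path in which the bonds change the electronic energy at B3LYP-D3(BJ)/def2-SVP in the gas phase is 26.7 kcal/mol below the complex of the two partners, with C9-C5 at 1.52 Å (bond order 0.96), O1-C2 at 1.63 Å (0.73).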